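What could the forecaster see? It had the structures, the bonds that change, the level of theory and the medium, and it had no number of the calculation. The step as drawn is `[CH:7]#[N+:8][S-:6].CC(C)(C)C(=O)[CH:1]=[CH2:5]>>CC(C)(C)C(=O)[C@H:1]1[S:6][N:8]=[CH:7][CH2:5]1`.

As drawn, from left to right, this step is a 1,3-dipolar cycloaddition of a nitrile sulfide to an alkene.

Partner A is `[CH:7]#[N+:8][S-:6]`, which bears S6, C7 and N8, and partner B is `[CH2:5]=[CH:1]C(=O)C(C)(C)C`, which bears C1 and C5. S6 and C7 are the two ends of partner A, with N8 between them. Partner B carries its tertiary-butyl ketone on C1, and C5 is its methylene end. C7-C5 and S6-C1 form in this step. The product is drawn with a five-membered ring.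

How long should the two new bonds be at the transition state? The forecaster reasoned that the carbonyl would draw density out of C5, and it mistook C7 for the electron-rich end of partner A, which in a nitrile sulfide is the sulfur. The forecaster expected C7-C5 to be partly formed at the transition state. The forecaster thought S6-C1 would be longer and only weakly engaged, since it pictured sulfur as large and soft and C1 as the less electrophilic carbon.

How high should the barrier be? The forecaster judged partner A a reactive dipole and partner B an activated alkene, and it expected a small frontier orbital gap between them. It expected a penalty from bending partner A out of its linear shape. It reasoned that conjugation in partner B would keep the alkene well prepared. The forecaster guessed a figure for the electronic barrier from these points.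

How far along should the transition state lie? The forecaster concluded that two long forming bonds and a partly bent partner A would mean an early transition state.

Now the calculation. It locates a saddle point with a single imaginary frequency of 316i cm-1, and the path runs in one stage.

Take the carbon-carbon contact there: the optimised structure has C7-C5 at 2.25 Å at the transition state. The forecast of 2.20 Å for C7-C5 is 0.05 Å shorter than the calculated value and counts as a hit.

The carbon-sulfur contact comes next, with S6-C1 at 2.93 Å. As to this second distance, the forecast of 2.60 Å for S6-C1 is 0.33 Å shorter than the calculated value. For scale, the finished ring has C7-C5 at 1.51 Å at the product end of the path and S6-C1 at 1.88 Å.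

How far have the bonds come at the saddle point? Bond orders are Wiberg bond orders in the IAO basis and charges are IAO charges, at B3LYP-D3(BJ)/def2-SVP. The two forming bonds show a C7-C5 bond order of 0.26 at the transition state and an S6-C1 bond order of 0.17. Within the partners, the calculation has a C7-N8 bond order of 2.26 and a C5-C1 bond order of 1.66. C7-C5 stands at 26% of its change in bond order, and S6-C1 stands at 18% of its change in bond order. The two forming bonds have made 22% of their change in bond order on average, with a synchronicity of 0.82 at the transition state. The blind forecast that the transition state would be early holds: this is an early transition state.

What does the imaginary mode stretch? Of the stretching of the two forming bonds in the imaginary mode, C7-C5 makes up 89%.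

How much charge has crossed between the partners? Partner A has given up 0.06 e of charge at the transition state, and partner B has taken up 0.06 e of charge at the transition state. On the sulfur end, the calculation has -0.10 e on S6 at the reactant end of the path and then 0.04 e on S6 at the transition state.

What does it cost to reach this geometry? Unless something else is named, an energy here is an electronic energy at ωB97X-D/def2-TZVP on geometries from B3LYP-D3(BJ)/def2-SVP in the gas phase, and a barrier is counted from the separated molecules. On the frontier orbitals, the gap from the HOMO of partner B to the LUMO of partner A at B3LYP-D3(BJ)/def2-SVP, 6.1 eV, is larger than the gap from the HOMO of partner A to the LUMO of partner B at B3LYP-D3(BJ)/def2-SVP, 4.6 eV. The price of reshaping the two molecules appears in one comparison: the electronic distortion energy of partner B at B3LYP-D3(BJ)/def2-SVP in the gas phase, 3.0 kcal/mol, is smaller than that of partner A, 9.3 kcal/mol. Against that price stands an electronic interaction energy of -13.3 kcal/mol between the two distorted partners at the transition state at B3LYP-D3(BJ)/def2-SVP in the gas phase.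

For the step as a whole, the calculation arrives at a reaction energy in electronic energy between the separate, relaxed molecules of the two sides at ωB97X-D/def2-TZVP//B3LYP-D3(BJ)/def2-SVP in the gas phase that comes to -51.3 kcal/mol. The climb to the saddle point comes out as a barrier of 5.5 kcal/mol in electronic energy above the separated molecules at ωB97X-D/def2-TZVP//B3LYP-D3(BJ)/def2-SVP in the gas phase. The blind forecast of 13.0 kcal/mol for the barrier in electronic energy above the separated molecules at ωB97X-D/def2-TZVP//B3LYP-D3(BJ)/def2-SVP in the gas phase lies 7.5 kcal/mol over the calculated value.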